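How far along its path does the saddle point of the step `C1CC1[C:9]([CH:7]=[CH2:2])=[N+:4]=[N-:3]>>C1CC1[C:9]1=[CH:7][CH2:2][N:3]=[N:4]1` lie, and where does that place stand among the steps of its class?

The step drawn here, read from left to right, is a 1,5-electrocyclisation of a vinyldiazo compound to a 3H-pyrazole.

What has to be made and broken can be read off the labels. C2-N3 forms, and it is the one new bond of the step. C2-C7 drops to a single bond. C7-C9 rises to a double bond, and C9-N4 drops to a single bond. N4-N3 is drawn as a double bond on both sides of the arrow. Nothing leaves: the step has one molecule on each side, and the atoms of the reactant are the atoms of the product.

The reactant `[CH2:2]=[CH:7][C:9](=[N+:4]=[N-:3])C1CC1` is an open chain of the reacting atoms, in the order C2, C7, C9, N4, N3. C2 is the methylene end of the vinyl group, with two hydrogens and a double bond to C7. C7 carries one hydrogen and stands between C2 and C9. C9 is the diazo carbon: it carries no hydrogen, it is bonded to C7 and to the cyclopropyl group, and it is doubly bonded to N4. N4 is the inner nitrogen of the diazo group and bears a formal positive charge. N3 is the terminal nitrogen, bears a formal negative charge and has N4 as its one neighbour. C2 and N3, the two ends of the chain, are the atoms that meet.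

The product `[CH:7]1=[C:9](C2CC2)[N:4]=[N:3][CH2:2]1` has a five-membered ring. Going round it from the new bond, the atoms are N3, C2, C7, C9 and N4. C2 is now a methylene group between C7 and N3, with both its hydrogens kept. C7 keeps its hydrogen and is doubly bonded to C9. N3 and N4 are doubly bonded to each other and carry no formal charge.

The cyclopropyl group is the one substituent other than hydrogen on the reacting atoms. It sits at C9, in the middle of the chain, two bonds from C2 and two bonds from N3, and in the product it stands on the ring next to N4. Neither nitrogen carries a substituent on either side of the arrow.

Energies are electronic, at B3LYP-D3(BJ)/def2-SVP in the gas phase, counted from the minimum at the reactant end of the path; how far a bond has come means the share made of its change in Wiberg bond order between the path's two ends. This step's barrier is 24.2 kcal/mol and its reaction energy -10.7 kcal/mol. The saddle point in numbers: C2-N3 2.24 Å (bond order 0.44). The forming bond has come 38% of its way at the saddle point; the 58 steps of its class computed alike show a median of 41%, eight of ten between 38% and 43%: this step lies at the lower edge of that span. Up to a reaction energy of -2.4 kcal/mol, their median, these steps make up the half with the lower reaction energies, with saddle points at a median of 40%; the other half at 42%: in this class the bonds have come less far at the saddle points of the steps with the lower reaction energies; this step is of the half with the lower reaction energies. From class to class: of the 87 classes computed alike, the third whose median reaction energies are the most downhill (-107.9 kcal/mol to -31.5 kcal/mol) has its classes' saddle points at a median of 27%, the middle third 39%, the third at the uphill end (-9.5 kcal/mol to +39.7 kcal/mol) 51%; this step's class, at -2.4 kcal/mol, is of the last third; for related steps textbooks know this direction, the more downhill the earlier the saddle point, as the Hammond postulate. At the more reliable ωB97M-V/def2-TZVP the median reaction energy for this step's class would be about -9 kcal/mol in place of -2.4 kcal/mol.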